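`[CH:2]#[N+:1][CH2-:6].CC(=O)[C:7](C)=[CH2:8]>>CC(=O)[C@:7]1(C)[CH2:6][N:1]=[CH:2][CH2:8]1`

`[CH:2]#[N+:1][CH2-:6].C[C:7](C=O)=[CH2:8]>>C[C@:7]1(C=O)[CH2:6][N:1]=[CH:2][CH2:8]1`

The pair shown is made of two reactions of a single class: each time, from left to right as drawn, a 1,3-dipolar cycloaddition of a nitrile ylide to an alkene.

The acetyl member carries an acetyl group on C7 where the formyl member carries a formyl group; that group is the single change between the two structures. On the left-hand side of each reaction stand two molecules: the nitrile ylide, with a formal positive charge on N1 and a formal negative charge on C6, and an alkene with its double bond between C8 and C7. On the right-hand side stands one molecule, a five-membered ring of C7, C6, N1, C2 and C8. In both reactions C2-C8 and C6-C7 are new bonds. C8-C7 drops to a single bond. The triple bond between N1 and C2 is gone, with a double bond in its place, and both formal charges are gone. The changed group sits directly on C7, an atom whose bonds change: on an alkene carbon on the left-hand side, on a ring carbon on the right-hand side.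

The four numbers rest on the structures optimised at B3LYP-D3(BJ)/def2-SVP, on which the harmonic frequencies are computed at the same level; a difference of 1.0 kcal/mol or less is too close to call; above that, the lower reaction energy is the more negative or less positive one; a reaction energy is, for both members, the difference between the separate, relaxed molecules of the two sides, left-hand side subtracted from right-hand side; only the kind of energy changes; level and medium stay B3LYP-D3(BJ)/def2-SVP and the gas phase; the conditions behind a free energy are an ideal gas at 1 atm for each molecule, and 298.15 K; both reactions join two molecules into one; the entropy lost with the free motion of two molecules enters only the free energy, with a plus sign. Taken in electronic energy, the reaction energy is -66.9 kcal/mol in the acetyl member's case and -65.7 kcal/mol in the formyl member's: a difference of 1.2 kcal/mol, and the acetyl member lies lower. In free energy, -48.0 kcal/mol is computed as the reaction energy of the acetyl member, -46.9 kcal/mol as that of the formyl member; the acetyl member's reaction energy is the lower of the two, by 1.1 kcal/mol. On paper, the formyl member's reaction forwards and the acetyl member's backwards add up to an exchange, whose energy is the formyl member's reaction energy less the acetyl member's. The acetyl member's reaction energy shifts by +18.9 kcal/mol between electronic energy and free energy; the formyl member's shifts by +18.8 kcal/mol; the difference between the two changes by 0.1 kcal/mol, from +1.2 kcal/mol to +1.1 kcal/mol. In this class, where 328 pairs of 315 reactions are counted, a pair's difference changes by a median of 0.5 kcal/mol, against 19.5 kcal/mol for a reaction energy alone, both as sizes; in eight pairs out of ten the change is 0.9 kcal/mol or less; of 225 pairs with a lower member in electronic energy, that member is still the lower in free energy in 198, the other one in none, and the call is too close in 27; this pair is one of the pairs counted for the class. Given a further pair from this class, no correction is applied: the difference in electronic energy is taken over in free energy, and eight times out of ten that misses by 0.9 kcal/mol or less; in 198 of the 225 ranked pairs the lower member stays the same; a difference changes by 0.5 kcal/mol in the median, a reaction energy on its own shifts by 19.5 kcal/mol: at least twice as much; the 0.9 kcal/mol reflects how the differences scatter, not how accurate the harmonic treatment is. For this pair the rule is off by 0.1 kcal/mol, a miss within the 0.9 kcal/mol that covers eight pairs in ten; and the acetyl member keeps the lower reaction energy from electronic energy to free energy.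

How often such an estimate holds was counted on some computed cases of the class; for further cases it may hold less often.

B3LYP-D3(BJ)/def2-SVP puts the electronic reaction energies too high: on the same geometries ωB97M-V/def2-TZVP gives -73.8 kcal/mol for the acetyl member and -72.7 kcal/mol for the formyl member.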